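Which bonds have to be made and broken in `C[N+:1](C)([O-:4])[CH2:3]/[CH:2]=[CH:9]/c1ccc(F)cc1>>C[N:1](C)[O:4][C@H:9](c1ccc(F)cc1)[CH:2]=[CH2:3]`?

The step drawn here, read from left to right, is a [2,3]-Meisenheimer rearrangement of an allylic amine oxide.

C9-O4 forms and C3-N1 breaks. Along the three-carbon chain, C2-C3 rises to a double bond and C9-C2 drops to a single bond.

What sits at the reacting atoms in the amine oxide? N1 carries a formal positive charge and two methyl groups, and it is bound to C3 and O4. O4 is bound to N1 alone and carries a formal negative charge. C3 is a methylene group between N1 and C2. C2 and C9 each bear one hydrogen and are joined by a trans double bond, and C9 also carries a para-fluorophenyl group.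

What is new in the product? O4 now links N1 to C9, and neither atom carries a formal charge. C9 is a stereocentre bearing hydrogen, the para-fluorophenyl group, O4 and C2. C3 is a terminal methylene group, double-bonded to C2.

Barriers from the reactant at its lowest located minimum, in electronic energy, in the gas phase, on geometries optimised at B3LYP-D3(BJ)/def2-SVP.

Between B3LYP/def2-SVP and B3LYP-D3(BJ)/def2-SVP this step's barrier moves by -0.8 kcal/mol: from 10.2 kcal/mol to 9.4 kcal/mol.

The median move among 91 steps of its class computed alike is -0.5 kcal/mol; eight of ten of those steps lie between -1.2 kcal/mol and +0.2 kcal/mol: this step lies inside that span.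

At -0.5 kcal/mol the class's median move adds little, so the allowance matters most; the barrier at B3LYP-D3(BJ)/def2-SVP of a next step computed alike is estimated by its barrier at B3LYP/def2-SVP with the class's median added, give or take 0.7 kcal/mol: in the class itself that held for eight of ten or more of the steps.

Left as it stands, this step's 10.2 kcal/mol at B3LYP/def2-SVP lies 0.8 kcal/mol from its barrier at B3LYP-D3(BJ)/def2-SVP; the median puts the sum at 9.7 kcal/mol, a distance of 0.3 kcal/mol: within the allowance.

This step is itself among the 91 steps counted. B3LYP-D3(BJ)/def2-SVP puts this step's barrier too low: on the same geometries ωB97M-V/def2-TZVP gives 20.5 kcal/mol.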